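The reactant side is one open chain, `C[C:6](=O)[C@H:5](O)/[C:4](C)=[CH:1]/N`: an acetyl group bound to a carbinol carbon, which in turn is bound to the methyl-bearing carbon of an alkene whose other end carries the amino group. The product `C[C:6](=O)[C@@:4]1(C)[C@H:1](N)[C@H:5]1O` is a cyclopropane with the acetyl group and the methyl group on one ring carbon. C5-C1 and C6-C4 form, and C5-C6 breaks.

Atom by atom, the IAO charge, at B3LYP-D3(BJ)/def2-SVP, in e at the reactant end of the path, then at the transition state, then at the product end: C5 0.06, 0.09, 0.05; C6 0.39, 0.30, 0.38; C4 -0.09, 0.02, -0.04; C1 -0.05, 0.00, -0.03. C4 is the alkene carbon that bears the methyl group and stands next to the carbinol carbon; the largest shift toward positive charge among the labelled atoms on the way to the transition state is C4's: 0.11 e.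

Once more in the order reactant end of the path, transition state, product end, the bonds that change have these Wiberg orders (IAO basis, at B3LYP-D3(BJ)/def2-SVP): C5-C1 0.01, 0.56, 0.94; C6-C4 0.03, 0.77, 0.98; C5-C6 0.93, 0.75, 0.01; C4-C1 1.73, 1.20, 0.92. C6 is the carbonyl carbon of the acetyl group, C5 the carbon with the hydroxyl group, and the acetyl group passes from C5 to its neighbour C4; among the bonds that form or break the one furthest along at the transition state is C6-C4, which forms, at 78% of its change in bond order; the one least far along is C5-C6, which breaks, at 20%. A synchronicity of 1 would mean that the bonds that form or break (C5-C1, C6-C4 and C5-C6) have all gone through the same share of their change in bond order at the transition state; it is 0.69, and the bonds that only change their order are not counted in it. C1 is the alkene carbon that carries the amino group, and its new bond to C5 closes the cyclopropane ring; in the mode that belongs to the single imaginary frequency of 508i cm-1 at the transition state, C5-C1 has the largest share of the stretching of the three forming and breaking bonds: 69%. Added up over the changing bonds that end at one atom, the Wiberg orders at the reactant end of the path, at the transition state and at the product end come to: C4 (C6-C4 and C4-C1): 1.76, 1.97, 1.90, at the transition state neither lowest nor highest by as much as 0.10.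

At the transition state the reacting atoms C1, C4, C5 and C6 form a ring of four atoms. For the passage of this open chain through that ring, the calculation gives a barrier in electronic energy above the minimum at the reactant end of the path at ωB97M-V/def2-TZVP//B3LYP-D3(BJ)/def2-SVP in the gas phase that comes to 81.0 kcal/mol.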